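`CC(=O)[N-:2]/[N+:1](C)=[N:3]/C.CO[CH:7]=[CH2:8]`

Let me read the drawing. The dipole `C/[N:3]=[N+:1](\C)[N-:2]C(C)=O` is a chain of three nitrogens. N2 at one end carries the acetyl group and the formal negative charge. N1 in the middle carries a methyl group and the formal positive charge. N3 at the other end carries a methyl group too. The alkene has two carbons. C8 is the bare methylene end. C7 holds the group that varies: methoxy in `[CH2:8]=[CH:7]OC`, methyl in `[CH2:8]=[CH:7]C`. Two bonds form, N3-C8 and N2-C7. I draw the product `CO[C@H]1CN(C)N(C)N1C(C)=O`, a five-membered ring of three nitrogens and two carbons. The change sits directly on an atom that gains a bond. Everything else is identical in the two members.

What would one expect from the structures? The forecaster reasoned that the acetyl group would pull electron density out of the anionic end of the dipole. It reasoned that the dipole would then behave as the electron-poor partner. The forecaster expected an electron-rich alkene to suit it best. An oxygen lone pair should push density strongly into the alkene. That push should make C8 nucleophilic and C7 electrophilic. A methyl group should donate only weakly. The forecaster concluded that the methoxy member would have the lower barrier. It guessed a size for the gap too.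

One convention before any energy: barriers are counted from the separated molecules; unless something else is named they are given in electronic energy, in the gas phase, at ωB97M-V/def2-TZVP//B3LYP-D3(BJ)/def2-SVP. On the order of the pair, the blind forecast that the methoxy member would have the lower barrier holds: the barrier in electronic energy above the separated molecules at ωB97M-V/def2-TZVP//B3LYP-D3(BJ)/def2-SVP in the gas phase for the methoxy member, 8.9 kcal/mol, is lower than that for the methyl member, 11.5 kcal/mol. The blind forecast of 3.0 kcal/mol for the gap by which the methoxy member would lie below the other, both barriers taken in electronic energy above the separated molecules at ωB97M-V/def2-TZVP//B3LYP-D3(BJ)/def2-SVP in the gas phase, came out 0.4 kcal/mol too large, which counts as a hit. I keep the plain difference in front of me: the barrier in electronic energy above the separated molecules at ωB97M-V/def2-TZVP//B3LYP-D3(BJ)/def2-SVP in the gas phase of the methoxy member lies 2.6 kcal/mol below that of the methyl member.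

Now the two transition states, one bond at a time. The group sits on C7. The bond to ask about next is N2-C7. N2-C7 at the transition state of the methyl member, 2.19 Å, is shorter than that bond at the transition state of the methoxy member, 2.23 Å. Then the bond at the methylene end. N3-C8 at the transition state of the methoxy member, 2.12 Å, is shorter than that bond at the transition state of the methyl member, 2.18 Å. Next I set the two distances of each member beside each other. In the methoxy member, N2-C7 at the transition state of the methoxy member, 2.23 Å, is longer than N3-C8, 2.12 Å. In the methyl member, N3-C8 at the transition state of the methyl member, 2.18 Å, and N2-C7, 2.19 Å, are about the same.

Now bond orders. Bond orders are Wiberg bond orders in the IAO basis, at B3LYP-D3(BJ)/def2-SVP. How far have the forming bonds come? The mean share of their change in bond order that the two forming bonds have made at the transition state of the methyl member, 35%, and that at the transition state of the methoxy member, 35%, are about the same. I note the methyl member on its own: N3-C8 and N2-C7 are about equally far along at the transition state of the methyl member. How evenly do they change? The synchronicity at the transition state of the methyl member, 0.96, is larger than that at the transition state of the methoxy member, 0.86. Where on the path do these saddle points sit? The transition state is early in both members.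

And where does the step end? The reaction energy in electronic energy between the separate, relaxed molecules of the two sides at ωB97M-V/def2-TZVP//B3LYP-D3(BJ)/def2-SVP in the gas phase for the methyl member, -52.3 kcal/mol, and that for the methoxy member, -52.8 kcal/mol, are about the same. The pair has a second set of barriers as well: the barrier in electronic energy above the separated molecules at B3LYP-D3(BJ)/def2-SVP in the gas phase for the methoxy member, 1.7 kcal/mol, is lower than that for the methyl member, 4.8 kcal/mol.

Does the N3-C8 distance go along with the barrier in this pair?

In this pair the lower barrier in electronic energy above the separated molecules at ωB97M-V/def2-TZVP//B3LYP-D3(BJ)/def2-SVP in the gas phase goes with the shorter N3-C8 distance at the transition state.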